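`Fc1cccc([C:3]([C:9]2=[C:7]([CH3:6])CCC2)=[O:8])c1>>Fc1cccc(/[C:3](=[C:9]2\CCC[C:7]2=[CH2:6])[OH:8])c1`

`COC(OC)[C:3](=[O:8])[C:9]1=[C:7]([CH3:6])CCC1>>COC(OC)/[C:3]([OH:8])=[C:9]1\CCC[C:7]1=[CH2:6]`

Each of the two reactions drawn here, read from left to right, is a [1,5] sigmatropic shift of hydrogen from a methyl group, cis to the carbonyl group, to the oxygen of an enone or enal, giving a dienol.

Same in both the 3-fluorophenyl member and the dimethoxymethyl member: the core, a five-membered carbon ring holding one double bond. C7 and C9 are the two alkene carbons of that ring. C7 carries the methyl carbon C6, and C9 carries the carbonyl carbon C3, which is double-bonded to O8. H6 is one of the hydrogens on C6. In both members, H6-O8 forms and H6-C6 breaks. Along with those two, C6-C7 rises to a double bond, C9-C3 rises to a double bond, C7-C9 drops to a single bond and C3-O8 drops to a single bond.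

The one thing changed is the group on C3. In the 3-fluorophenyl member it is a benzene ring with one fluorine, joined to C3 through a ring carbon. In the dimethoxymethyl member it is a single carbon bearing one hydrogen and two methoxy groups. C3 is part of neither bond that forms or breaks, but it stands next to O8, the atom that takes up H6. The group therefore sits directly on the carbon whose bonds to O8 and C9 change order.

Each product is a dienol: C6 is now a methylene end on C7, C9-C3 is a double bond leaving the ring, and C3 holds the hydroxyl group of O8 and the former H6, plus the varied group.

Either member's barrier starts from the reactant at its lowest located minimum; two barriers that lie 1.0 kcal/mol or less apart count as too close to call; both levels use one set of geometries, optimised at B3LYP-D3(BJ)/def2-SVP; the numbers compared are electronic energies in the gas phase.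

At B3LYP/def2-SVP, the 3-fluorophenyl member has a barrier of 27.8 kcal/mol and the dimethoxymethyl member one of 31.0 kcal/mol; the 3-fluorophenyl member's is the lower by 3.2 kcal/mol.

The 3-fluorophenyl member comes to a barrier of 28.1 kcal/mol at B3LYP-D3(BJ)/def2-SVP, the dimethoxymethyl member to one of 30.2 kcal/mol: the two lie 2.1 kcal/mol apart, and the 3-fluorophenyl member has the lower barrier.

The barriers move by +0.3 kcal/mol for the 3-fluorophenyl member and by -0.8 kcal/mol for the dimethoxymethyl member between B3LYP/def2-SVP and B3LYP-D3(BJ)/def2-SVP; the gap, the dimethoxymethyl member's barrier less the 3-fluorophenyl member's, goes from +3.2 kcal/mol to +2.1 kcal/mol: a move of 1.1 kcal/mol.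

With 148 pairs of 120 reactions of this class counted, the same change of level moves a barrier by 0.3 kcal/mol in the median and a pair's gap by 0.1 kcal/mol, sizes without sign; eight of ten gaps move by 0.5 kcal/mol or less; where the gap is called at B3LYP/def2-SVP, in 57 pairs, the order holds at B3LYP-D3(BJ)/def2-SVP in 47, turns in none and is too close to call in 10; this pair is among those counted.

Where a further pair of the class comes in, the gap at B3LYP-D3(BJ)/def2-SVP is estimated as the gap at B3LYP/def2-SVP, plus or minus 0.5 kcal/mol in eight cases of ten; a barrier by itself moves by 0.3 kcal/mol in the median, at least twice as far as a gap (0.1 kcal/mol); these numbers are on the change of level alone, not on how true either level is.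

Worked on this pair: a move of 1.1 kcal/mol, beyond the allowance of 0.5 kcal/mol; the order of the two holds, with the 3-fluorophenyl member the lower at B3LYP/def2-SVP as at B3LYP-D3(BJ)/def2-SVP.

How often such an estimate holds was counted on some computed cases of the class; for further cases it may hold less often.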